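`[CH3:9][OH:5].COc1ccccc1C[CH:8]=[O:4]>>[CH2:9]=[O:5].COc1ccccc1C[CH2:8][OH:4]`

`[CH3:9][OH:5].N#Cc1ccc(C[CH:8]=[O:4])cc1>>[CH2:9]=[O:5].N#Cc1ccc(C[CH2:8][OH:4])cc1`

Each of the two reactions drawn here, read from left to right, is an uncatalysed transfer of two hydrogens from an alcohol to a carbonyl group.

The one change between the two structures is a single ring substituent. The 2-methoxyphenyl member has a methoxy group on the ring carbon next to the one that carries the side chain; the 4-cyanophenyl member has a cyano group on the ring carbon straight across from it. The rest of the drawing is identical. In each member the alcohol is methanol, with carbon C9 and oxygen O5, H9 on C9 and H5 on O5. The carbonyl partner is an aldehyde: the ring, one methylene carbon, then the aldehyde carbon C8 with its oxygen O4. H9 passes from C9 to C8, and H5 passes from O5 to O4. H9-C8 and H5-O4 form; H9-C9 and O5-H5 break. C9-O5 rises to a double bond, and C8-O4 drops to a single bond. Each changed group stands further off, away from the reacting atoms and their neighbours: ring carbons and the methylene carbon lie between it and C8. The products are formaldehyde, from C9 and O5, and a primary alcohol that keeps the ring and side chain, with the former H9 on C8 and the former H5 on O4.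

Both members' barriers are counted from the separated molecules; one set of geometries, from B3LYP-D3(BJ)/def2-SVP, serves both kinds of energy, and the harmonic frequencies come from there too; all barriers here come from one level, B3LYP-D3(BJ)/def2-SVP, in the gas phase; a gap is called only where it is larger than 1.0 kcal/mol; a free energy here means 298.15 K and an ideal gas at 1 atm for every molecule; two freely moving molecules have become one body at the saddle point, which trades translation and rotation for vibration, and the free energy counts this trade where the electronic energy does not.

The 2-methoxyphenyl member's barrier stands at 20.8 kcal/mol and the 4-cyanophenyl member's at 19.7 kcal/mol in electronic energy: the 4-cyanophenyl member has the lower barrier, by 1.1 kcal/mol.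

In free energy, the 2-methoxyphenyl member has a barrier of 30.6 kcal/mol and the 4-cyanophenyl member one of 30.0 kcal/mol; the gap, 0.6 kcal/mol, is too close to call.

With the change of the kind of energy the 2-methoxyphenyl member's barrier moves by +9.8 kcal/mol and the 4-cyanophenyl member's by +10.3 kcal/mol; taken as the 4-cyanophenyl member's barrier less the 2-methoxyphenyl member's, the gap is -1.1 kcal/mol in electronic energy and -0.6 kcal/mol in free energy, a move of 0.5 kcal/mol.

Across 251 counted pairs of 227 reactions in this class, a barrier's move has a median size of 9.8 kcal/mol, a gap's move one of 0.5 kcal/mol, and eight of ten gaps move by no more than 0.9 kcal/mol; among the 135 pairs with a called gap in electronic energy the order is the same in free energy for 109, the other way round for none and too close to call for 26; this pair is among those counted.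

If a further pair of this class is in question, take the gap in electronic energy as the estimate of the gap in free energy, usually to within 0.9 kcal/mol; a barrier by itself moves by 9.8 kcal/mol in the median, at least twice as far as a gap (0.5 kcal/mol); these numbers leave aside how near the harmonic treatment comes to the truth.

Worked on this pair: a move of 0.5 kcal/mol, within the allowance of 0.9 kcal/mol; the order of the two is called in electronic energy and too close to call in free energy.

How often such an estimate holds was counted on some computed cases of the class; for further cases it may hold less often.

Outside that comparison, on the same geometries, the more reliable ωB97M-V/def2-TZVP gives electronic barriers of 30.0 kcal/mol for the 2-methoxyphenyl member and 29.3 kcal/mol for the 4-cyanophenyl member.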